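`O=C(C[C:5]1([Cl:7])[N:3]=[N:4]1)C(F)(F)F>>O=C(C[C:5][Cl:7])C(F)(F)F.[N:3]#[N:4]`

`FC(F)(F)OC[C:5]1([Cl:7])[N:3]=[N:4]1>>FC(F)(F)OC[C:5][Cl:7].[N:3]#[N:4]`

The pair shown is made of two reactions of a single class: from left to right as drawn, a loss of dinitrogen from a diazirine to a carbene each time.

One group is changed between the two structures: the trifluoroacetyl member carries a trifluoroacetyl group where the trifluoromethoxy member carries a trifluoromethoxy group. On the left-hand side of each reaction stands one molecule, with a three-membered ring of C5, N3 and N4 and a double bond between the two nitrogens. C5 bears the chlorine Cl7 and a methylene carbon. On the right-hand side stand two molecules: dinitrogen, made of N3 and N4, and the carbene, in which C5 is bonded to Cl7 and the methylene carbon alone. In both reactions C5-N3 breaks and C5-N4 breaks, so the ring is gone. The link between N3 and N4, double on the left-hand side, is triple on the right-hand side, and that third bond is the one the left-hand side lacks. In the trifluoroacetyl member the methylene carbon is bonded to the carbonyl carbon of the group; in the trifluoromethoxy member it is bonded to the oxygen of the group. On both sides of each reaction the changed group sits neither on C5 nor next to it: the methylene carbon lies between them.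

The four numbers rest on the structures optimised in the gas phase; lower means more negative or less positive, and a lower member is named only where the two differ by more than 1.0 kcal/mol; either member's reaction energy is a difference between the separate, relaxed molecules of the two sides: right-hand side less left-hand side; the four reaction energies are electronic energies, computed at B3LYP-D3(BJ)/def2-SVP.

The trifluoroacetyl member's reaction energy in the gas phase amounts to 14.7 kcal/mol, the trifluoromethoxy member's to 11.7 kcal/mol: the trifluoromethoxy member is lower in reaction energy by 3.0 kcal/mol.

For the reaction energy in a conductor-like polarizable continuum model of acetonitrile the calculation returns 14.2 kcal/mol for the trifluoroacetyl member and 9.7 kcal/mol for the trifluoromethoxy member: the trifluoromethoxy member is lower in reaction energy by 4.5 kcal/mol.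

On paper, the trifluoromethoxy member's reaction forwards and the trifluoroacetyl member's backwards add up to an exchange, whose energy is the trifluoromethoxy member's reaction energy less the trifluoroacetyl member's.

From the gas phase to the conductor-like model of acetonitrile, -0.5 kcal/mol is the shift of the trifluoroacetyl member's reaction energy and -2.0 kcal/mol that of the trifluoromethoxy member's; that takes the difference from -3.0 kcal/mol to -4.5 kcal/mol: a change of 1.5 kcal/mol.

The count for this class covers 75 pairs built from 57 reactions: a reaction energy shifts by 1.6 kcal/mol in the median, a difference by 0.3 kcal/mol (sizes only); eight in ten differences change by 0.5 kcal/mol at most; 55 pairs can be ranked in the gas phase, and in the conductor-like model of acetonitrile the ranking is unchanged in 53, reversed in none and lost, as too close, in 2; that count includes this pair.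

If the pair is a new one of this class, take the difference in the conductor-like model of acetonitrile to be its value in the gas phase: within 0.5 kcal/mol of that value eight times out of ten; in 53 of the 55 ranked pairs the lower member stays the same; the 0.3 kcal/mol of a difference compares with 1.6 kcal/mol for a reaction energy on its own: at least double; what is measured is the change of medium, not the error of the continuum model.

For this pair the rule is off by 1.5 kcal/mol, a miss outside the 0.5 kcal/mol that covers eight pairs in ten; the ranking is the same both times: the trifluoromethoxy member lies lower in the gas phase and in the conductor-like model of acetonitrile.

How often such an estimate holds was counted on some computed cases of the class; for further cases it may hold less often.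

B3LYP-D3(BJ)/def2-SVP puts the gas-phase reaction energies too high: on the same geometries ωB97M-V/def2-TZVP gives +8.8 kcal/mol for the trifluoroacetyl member and +5.5 kcal/mol for the trifluoromethoxy member.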